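Which bonds have to be made and broken between the labelled atoms in `CC[N:2]=[N+:7]=[N-:6].COC(=O)CC[C:8]#[CH:5]>>CC[n:2]1[n:7][n:6][c:8](CCC(=O)OC)[cH:5]1`?

N2-C5 and N6-C8 have to be made, and none of the bonds between the labelled atoms breaks. The step drawn here, read from left to right, is a 1,3-dipolar cycloaddition of an azide to an alkyne. Take the two molecules in turn. The azide is a chain of three nitrogens, N2, N7 and N6, with an ethyl group on N2. As drawn, N2-N7 and N7-N6 are both double bonds, N7 bears the positive formal charge and N6 bears the negative one. The alkyne has its triple bond between C5 and C8. C5 is the end carbon and bears one hydrogen, and C8 bears a chain of two methylene groups that ends in a methyl ester group. The new bonds join the ends of the azide chain to the ends of the triple bond: N2, with its ethyl group, bonds to C5, with its hydrogen, and N6 bonds to C8, with its chain. The product is a five-membered ring of N2, N7, N6, C8 and C5, and it is drawn with no formal charge.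

Every barrier here is an electronic energy at B3LYP-D3(BJ)/def2-SVP; the zero of every barrier is the separated molecules; every structure stays as optimised in the gas phase; a solvent model changes the energy alone. For this step the calculation gives a barrier of 15.4 kcal/mol in a conductor-like polarizable continuum model of acetonitrile and of 14.2 kcal/mol in the SMD (solvation model based on density) continuum model of acetonitrile; that makes a shift of -1.2 kcal/mol. Looking at all 465 counted steps of this class, the barrier shifts by a median of -1.1 kcal/mol, in eight of ten steps by -1.3 kcal/mol to -0.8 kcal/mol; this step is one of the counted; it lies within that span. As for a further step of this class, take 1.1 kcal/mol off its barrier in the conductor-like model of acetonitrile to estimate the one in the SMD model of acetonitrile; that estimate has a margin of 0.3 kcal/mol, the farthest that the span runs from its median; what the margin covers is the shift's spread among the counted steps, not a model's error. This step's barrier by the rule is 15.4 kcal/mol less 1.1 kcal/mol, which is 14.3 kcal/mol; the calculation in the SMD model of acetonitrile gives 14.2 kcal/mol, a distance of 0.1 kcal/mol, inside the margin; without the 1.1 kcal/mol of the rule the gap is 1.2 kcal/mol.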